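`[F:1][C:7][F:2].CC(C)(c1ccc(C#N)cc1)[C:9]#[CH:6]>>CC(C)(c1ccc(C#N)cc1)[C:9]1=[CH:6][C@@:7]1([F:1])[F:2]`

`[F:1][C:7][F:2].CC(C)(c1cccc(F)c1)[C:9]#[CH:6]>>CC(C)(c1cccc(F)c1)[C:9]1=[CH:6][C@@:7]1([F:1])[F:2]`

Each of the two reactions drawn here, read from left to right, is an addition of a singlet carbene to an alkyne (a cyclopropene forms).

The single change between the two structures is one substituent on the benzene ring of the alkyne: the 4-cyanophenyl member has a cyano group para to the ring's link to the rest of the molecule, and the 3-fluorophenyl member has a fluorine atom meta to that link. One reactant in both reactions is difluorocarbene, a single carbon, C7, carrying the two fluorine atoms F1 and F2. The other is a terminal alkyne. Its end carbon C6 carries a hydrogen, and its inner carbon C9 is bonded to a quaternary carbon that bears two methyl groups and the substituted benzene ring. Two bonds form, C7-C6 and C7-C9, and no bond breaks. C6-C9, a triple bond in the alkyne, drops to a double bond. F1 and F2 stay on C7. The changed group sits on neither reacting carbon and on no atom next to one: the quaternary carbon and the benzene ring stand between it and C9. Each product is a cyclopropene, a three-membered ring with two fluorine atoms on its saturated carbon. The ring holds C6, C7 and C9; C6 keeps its hydrogen, and C9 keeps the quaternary carbon.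

Each structure is the one optimised at B3LYP-D3(BJ)/def2-SVP, whatever the level of its energy; the barriers are given in electronic energy, in the gas phase; a barrier means, for both members, the height above the separated molecules; a gap is called only where it is larger than 1.0 kcal/mol.

At B3LYP/def2-SVP the calculation gives 8.7 kcal/mol for the 4-cyanophenyl member and 10.1 kcal/mol for the 3-fluorophenyl member: the 4-cyanophenyl member has the lower barrier, by 1.4 kcal/mol.

The 4-cyanophenyl member comes to a barrier of 3.7 kcal/mol at B3LYP-D3(BJ)/def2-SVP, the 3-fluorophenyl member to one of 5.7 kcal/mol; the gap is 2.0 kcal/mol, and the lower barrier is the 4-cyanophenyl member's.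

From B3LYP/def2-SVP to B3LYP-D3(BJ)/def2-SVP the 4-cyanophenyl member's barrier moves by -5.0 kcal/mol and the 3-fluorophenyl member's by -4.4 kcal/mol; with its sign, as the 3-fluorophenyl member's barrier less the 4-cyanophenyl member's, the gap reads +1.4 kcal/mol and then +2.0 kcal/mol: a move of 0.6 kcal/mol.

Across 44 counted pairs of 32 reactions in this class, the median size of a barrier's move is 4.4 kcal/mol, that of a gap's move 0.5 kcal/mol; 0.8 kcal/mol or less is the move of eight gaps in ten; among the 12 pairs with a called gap at B3LYP/def2-SVP the order is the same at B3LYP-D3(BJ)/def2-SVP for 10, the other way round for none and too close to call for 2; the count takes in this pair too.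

With a further pair of the class in view, the gap at B3LYP-D3(BJ)/def2-SVP is estimated as the gap at B3LYP/def2-SVP, plus or minus 0.8 kcal/mol in eight cases of ten; a barrier by itself moves by 4.4 kcal/mol in the median, at least twice as far as a gap (0.5 kcal/mol); these numbers are on the change of level alone, not on how true either level is.

This pair's gap moves by 0.6 kcal/mol, within the allowance of 0.8 kcal/mol; and the order stands: the lower barrier is the 4-cyanophenyl member's at B3LYP/def2-SVP and at B3LYP-D3(BJ)/def2-SVP.

How often such an estimate holds was counted on some computed cases of the class; for further cases it may hold less often.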